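`C[CH:5]=[O:7].C[C:9](C)=[CH2:3]`

Two methyl groups sit on C9, two hydrogens on C3, and one methyl group and one hydrogen on C5 in the reaction as drawn, `C[CH:5]=[O:7].C[C:9](C)=[CH2:3]>>C[CH:5]1[O:7][CH2:3][C:9]1(C)C`. The bonds that change in this step: a carbon-carbon bond forms, a carbon-oxygen bond forms, a carbon-carbon double bond becomes a single bond and a carbon-oxygen double bond becomes a single bond; the members of its class, steps that start from two molecules, drawn from a public data set and recomputed here, share this pattern. Of a structure only the changing bonds, and which of them have an atom in common, decide on membership; 10 non-hydrogen atoms is the largest member's size.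

What are the two molecules? The left-hand one is acetaldehyde, whose carbonyl group joins C5 to O7 by a double bond, with O7 bonded to C5 alone. The right-hand one is isobutene, whose double bond joins C9, the end that carries the methyl groups, to C3, the methylene end.

Which atoms pair up? C9-C5 forms, linking the carbonyl carbon to the end with the methyl groups. C3-O7 forms, linking the oxygen to the methylene end. C9-C3 drops to a single bond, and C5-O7 drops to a single bond.

What is new in the product? A four-membered ring with one oxygen, an oxetane, closes. C5 now bears its methyl group, its hydrogen and two ring bonds; C9 is a carbon with four carbon neighbours; C3 is a methylene group bonded to oxygen; O7 is an ether oxygen.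

Both barriers are electronic energies in the gas phase, counted from the separated molecules, on geometries from B3LYP-D3(BJ)/def2-SVP. This step's barrier is 64.8 kcal/mol at B3LYP/def2-SVP and 58.9 kcal/mol at B3LYP-D3(BJ)/def2-SVP: it moves by -5.9 kcal/mol. The 193 steps of its class computed alike show -5.7 kcal/mol in the median for that change, eight of ten between -7.1 kcal/mol and -4.8 kcal/mol: this step lies inside that span. For a next step of this class computed alike, add the class's median to its barrier at B3LYP/def2-SVP and allow 1.4 kcal/mol either way for the barrier at B3LYP-D3(BJ)/def2-SVP: of the steps counted, eight of ten or more bear that out. This step's own barriers, 64.8 kcal/mol at B3LYP/def2-SVP and 58.9 kcal/mol at B3LYP-D3(BJ)/def2-SVP, differ by 5.9 kcal/mol; adding the median gives 59.1 kcal/mol and leaves 0.2 kcal/mol: within the allowance. This step belongs to the 193 steps counted.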